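The structures as drawn place the reacting atoms in two molecules, each reacting heavy atom labelled: `[BH3-:7][NH3+:6].C[C@H](c1ccc(Br)cc1)[CH:4]=[O:5]>>[BH2:7][NH2:6].C[C@H](c1ccc(Br)cc1)[CH2:4][OH:5]`. The step drawn here, read from left to right, is a transfer of two hydrogens from an amine borane to a carbonyl group. The amine borane `[BH3-:7][NH3+:6]` joins B7 directly to N6. B7 carries three hydrogens, H7 among them, and a formal negative charge; N6 carries three hydrogens, H6 among them, and a formal positive charge. Each of these two atoms has only hydrogens as substituents, beside the other. The partner `C[C@@H]([CH:4]=[O:5])c1ccc(Br)cc1` is an aldehyde. Its carbonyl carbon C4 bears one hydrogen, a double bond to O5 and a single bond to a neighbouring carbon, and O5 has no further substituent. That neighbouring carbon is a stereocentre: it holds a methyl group, a hydrogen and an aromatic ring. The ring is a benzene ring of six carbons, with a bromine atom para to the point of attachment. The methyl group and the ring each stand two bonds from C4. At the stereocentre, at the methyl group and in the ring, no bond forms or breaks from left to right.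

Two bonds form and two break, all among the six atoms B7, N6, H6, H7, C4 and O5. H6 passes from N6 to O5: H6-N6 breaks and H6-O5 forms. H7 passes from B7 to C4: B7-H7 breaks and H7-C4 forms. The two hydrogens thus start on neighbouring atoms of the amine borane and end on neighbouring atoms of the former carbonyl group. C4-O5 drops to a single bond. On the right of the arrow, C4 carries two hydrogens, the former H7 and the one it had from the start, and O5 carries the former H6, which gives the primary alcohol `C[C@@H](CO)c1ccc(Br)cc1`, with the methyl group and the brominated ring still on the stereocentre. The other product is `[BH2:7][NH2:6]`: B7 and N6 remain joined, each with two hydrogens, and they are drawn with no formal charges.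

Counted from the complex of the two partners, the energies are electronic, at B3LYP-D3(BJ)/def2-SVP in the gas phase; how far a bond has come is measured by the share made of its change in Wiberg bond order from end to end of the path. 8.9 kcal/mol up to the saddle point, -18.6 kcal/mol from end to end of the path. The saddle point has H6-O5 at 1.39 Å (bond order 0.28), H7-C4 at 1.38 Å (bond order 0.43), H6-N6 at 1.14 Å (bond order 0.62) and B7-H7 at 1.37 Å (bond order 0.50). At the saddle point the four forming and breaking bonds have come 38% of their way on the mean; its class, 97 steps computed alike, has a median of 38%, with eight of ten from 35% to 41%: this step lies inside that span. Halved at the median of their reaction energies, -15.3 kcal/mol, these steps show a median of 38% at the saddle points of the more downhill half and of 39% in the other half: within a point of each other: in this class the two halves do not part; this step is of the more downhill half. From class to class: of the 87 classes computed alike, the third whose median reaction energies are the most downhill (-107.9 kcal/mol to -31.5 kcal/mol) has its classes' saddle points at a median of 27%, the middle third 39%, the third at the uphill end (-9.5 kcal/mol to +39.7 kcal/mol) 51%; this step's class, at -15.3 kcal/mol, is of the middle third; for related steps textbooks know this direction, the more downhill the earlier the saddle point, as the Hammond postulate. A next step of this step's class has 3 points to allow for around the class's median: eight of ten or more of its steps keep within that.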